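In `COC(=O)[c:5]1o[cH:3][cH:2][cH:4]1` the ester group sits on C5, next to the ring oxygen, and C3, on the other side of that oxygen, carries only hydrogen. In `FC(F)C[CH:6]=[O:7]` the aldehyde carbon C6 is double-bonded to O7 and carries the difluoroethyl group. The step as drawn is `COC(=O)[c:5]1o[cH:3][cH:2][cH:4]1.FC(F)C[CH:6]=[O:7]>>COC(=O)[C@@:5]12O[C@@H:3]([CH:2]=[CH:4]1)[O:7][C@H:6]2CC(F)F`. The step drawn here, read from left to right, is a hetero-Diels-Alder reaction of a diene with a heterodienophile. Two bonds form, C5-C6 and C3-O7. C6-O7 drops to a single bond, C5-C4 and C2-C3 drop to single bonds, and C4-C2 rises to a double bond. The endo transition state holds a ring of six atoms.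

From these structures one would expect a costly step. The forecaster reasoned that the five-membered ring would have to surrender its aromatic stabilisation entirely. The ester group on C5 should weaken the ring as a donor toward the carbonyl group. Both molecules would be short of electrons, and the forecaster judged the frontier orbital match poor. The forecaster thought that the difluoroethyl group would help slightly. It assumed that the oxygen bridge of the product would cost energy. The forecaster expected that the new carbon-oxygen sigma bond would win back only part of what the lost carbonyl pi bond would cost.

Here the level is ωB97M-V/def2-TZVP//B3LYP-D3(BJ)/def2-SVP in the gas phase, energies are told in electronic energy and a barrier is measured from the separated molecules, save where something else is named. The calculation finds a 24.0 kcal/mol barrier at ωB97M-V/def2-TZVP//B3LYP-D3(BJ)/def2-SVP in the gas phase, in electronic energy, above the separated molecules. The blind forecast of 29.0 kcal/mol for the barrier in electronic energy above the separated molecules at ωB97M-V/def2-TZVP//B3LYP-D3(BJ)/def2-SVP in the gas phase turned out 5.0 kcal/mol too high.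

The same saddle point can be quoted in other kinds of energy. Adding the vibrational ground level gives a 25.8 kcal/mol barrier at ωB97M-V/def2-TZVP//B3LYP-D3(BJ)/def2-SVP in the gas phase, in electronic energy with zero-point energy, above the separated molecules. The next kind of energy brings a 25.0 kcal/mol barrier at ωB97M-V/def2-TZVP//B3LYP-D3(BJ)/def2-SVP in the gas phase, in enthalpy, above the separated molecules. Passing to free energy gives a 39.6 kcal/mol barrier at ωB97M-V/def2-TZVP//B3LYP-D3(BJ)/def2-SVP in the gas phase, in free energy (harmonic, 1 atm), above the separated molecules. The treatment of low modes after Grimme gives each vibration an entropy between that of a harmonic oscillator and that of a free rotor, closer to the rotor the softer the vibration, while zero-point energy and enthalpy stay harmonic. That treatment yields a 40.4 kcal/mol barrier at ωB97M-V/def2-TZVP//B3LYP-D3(BJ)/def2-SVP in the gas phase, in free energy (low modes after Grimme, 1 atm), above the separated molecules. The other standard state brings a 37.7 kcal/mol barrier at ωB97M-V/def2-TZVP//B3LYP-D3(BJ)/def2-SVP in the gas phase, in free energy (harmonic, 1 M), above the separated molecules. The last variant combines both changes and comes to a 38.5 kcal/mol barrier at ωB97M-V/def2-TZVP//B3LYP-D3(BJ)/def2-SVP in the gas phase, in free energy (low modes after Grimme, 1 M), above the separated molecules.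

The path ends in `COC(=O)[C@@]12C=C[C@@H](O[C@H]1CC(F)F)O2`. This product has a 2.7 kcal/mol reaction energy at ωB97M-V/def2-TZVP//B3LYP-D3(BJ)/def2-SVP in the gas phase, in electronic energy, between the separate, relaxed molecules of the two sides. The blind forecast of -3.0 kcal/mol for the reaction energy in electronic energy between the separate, relaxed molecules of the two sides at ωB97M-V/def2-TZVP//B3LYP-D3(BJ)/def2-SVP in the gas phase turned out 5.7 kcal/mol too low. The path has an 11.3 kcal/mol reaction energy at ωB97M-V/def2-TZVP//B3LYP-D3(BJ)/def2-SVP in the gas phase, in electronic energy, between the minima at the two ends of the path. The geometry method gives an 18.9 kcal/mol reaction energy at B3LYP-D3(BJ)/def2-SVP in the gas phase, in electronic energy, between the minima at the two ends of the path.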